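I keep seeing several numbers quoted for the barrier of this one step, so which of them is the barrier?

Start with the bonds in `[CH:4]#[N+:2][CH2-:1].C[C:8]#[C:9]c1cccc(F)c1>>C[C:8]1=[C:9](c2cccc(F)c2)[CH2:1][N:2]=[CH:4]1`: C4-C8 forms and C1-C9 forms. C8-C9 and N2-C4 each drop to a double bond, and the drawing shows no bond breaking. The methyl group stays on C8, and the fluorinated benzene ring stays on C9. The product holds a five-membered ring with one nitrogen in it.

The step drawn here, read from left to right, is a 1,3-dipolar cycloaddition of a nitrile ylide to an alkyne.

So two partners pass through one saddle point and leave as one ring. Now we can put the questions in order. From which starting point is the height of that saddle point counted? How far does the number move when the starting point moves? How far does it move when the energy method changes on the same geometries, and how far when a continuum surrounds the molecules?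

To speak of heights at all we need a convention: what follows is electronic energy at ωB97M-V/def2-TZVP on geometries from B3LYP-D3(BJ)/def2-SVP in the gas phase wherever nothing else is named, with each barrier counted from the separated molecules. On that footing the step has a barrier of 10.1 kcal/mol in electronic energy above the separated molecules at ωB97M-V/def2-TZVP//B3LYP-D3(BJ)/def2-SVP in the gas phase. The two partners also form a complex on the way in, and from that minimum the same saddle point shows a barrier of 13.9 kcal/mol in electronic energy above the complex of the two partners at ωB97M-V/def2-TZVP//B3LYP-D3(BJ)/def2-SVP in the gas phase. Both numbers belong to one saddle point, and each is correct for its own zero.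

How far apart do the two zeros lie at the level of the geometries? Counted from the complex of the two partners the barrier in electronic energy at B3LYP-D3(BJ)/def2-SVP in the gas phase is 5.0 kcal/mol higher than counted from the separated molecules. Keep basis-set superposition in mind: with a double-zeta basis, partners that sit close use each other's basis functions, so the complex and the saddle point both come out a few kcal/mol too low relative to the separated molecules.

Now keep the structures as they stand and change only the method that supplies the energy. Across the five methods, the barrier in electronic energy above the separated molecules in the gas phase, always with the saddle point and the minima on both sides as optimised at B3LYP-D3(BJ)/def2-SVP, comes to 7.7 kcal/mol at B3LYP-D3(BJ)/def2-SVP, 6.5 kcal/mol at PBE0-D3(BJ)/def2-SVP, 10.3 kcal/mol at ωB97X-D/6-311+G(d,p), 9.9 kcal/mol at ωB97X-D/def2-SVP and 10.1 kcal/mol at ωB97M-V/def2-TZVP. The geometries come from the first method in that list, and it serves as the reference for the next three comparisons. Taking the methods one at a time, set against B3LYP-D3(BJ)/def2-SVP, PBE0-D3(BJ)/def2-SVP//B3LYP-D3(BJ)/def2-SVP lowers the barrier, counted from the separated molecules, by 1.2 kcal/mol, both in electronic energy in the gas phase. On the same reference, set against B3LYP-D3(BJ)/def2-SVP, ωB97X-D/def2-SVP//B3LYP-D3(BJ)/def2-SVP raises the barrier, counted from the separated molecules, by 2.2 kcal/mol, both in electronic energy in the gas phase. With the other basis set, set against B3LYP-D3(BJ)/def2-SVP, ωB97X-D/6-311+G(d,p)//B3LYP-D3(BJ)/def2-SVP raises the barrier, counted from the separated molecules, by 2.6 kcal/mol, both in electronic energy in the gas phase.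

The last question concerns the surroundings of the molecules. Here going from the gas phase to a conductor-like polarizable continuum model of acetonitrile at B3LYP-D3(BJ)/def2-SVP, in electronic energy, raises the barrier, counted from the separated molecules, by 2.2 kcal/mol, and going from the gas phase to the SMD (solvation model based on density) continuum model of acetonitrile at B3LYP-D3(BJ)/def2-SVP, in electronic energy, raises the barrier, counted from the separated molecules, by 2.2 kcal/mol. Toluene gets the same treatment: going from the gas phase to a conductor-like polarizable continuum model of toluene at B3LYP-D3(BJ)/def2-SVP, in electronic energy, raises the barrier, counted from the separated molecules, by 1.2 kcal/mol, and going from the gas phase to the SMD (solvation model based on density) continuum model of toluene at B3LYP-D3(BJ)/def2-SVP, in electronic energy, raises the barrier, counted from the separated molecules, by 1.4 kcal/mol.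

That leaves the far side of the saddle point, where the ring has closed. The step has a reaction energy of -89.4 kcal/mol in electronic energy between the minima at the two ends of the path at ωB97M-V/def2-TZVP//B3LYP-D3(BJ)/def2-SVP in the gas phase. The geometry's method gives a reaction energy of -84.8 kcal/mol in electronic energy between the minima at the two ends of the path at B3LYP-D3(BJ)/def2-SVP in the gas phase.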